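`FC(F)(F)[C:2]1=[CH:4][CH2:9]C[CH2:8]1>>FC(F)(F)[C:2]1=[CH:8]C[CH:9]=[CH:4]1.[H][H]`

`COC(OC)[C:2]1=[CH:4][CH2:9]C[CH2:8]1>>COC(OC)[C:2]1=[CH:8]C[CH:9]=[CH:4]1.[H][H]`

As drawn, from left to right, either reaction is a loss of dihydrogen from a five-membered ring (a 1,4-elimination across the ring).

One group separates the two structures: the trifluoromethyl member carries a trifluoromethyl group on C2, the dimethoxymethyl member carries a dimethoxymethyl group on C2, and the rest of the drawing is identical. In the trifluoromethyl group, one carbon bears three fluorine atoms; in the dimethoxymethyl group, one carbon bears two methoxy groups and a hydrogen atom. Each reactant is a cyclopentene, with its ring double bond between C2 and C4. The ring runs C2, C4, C9, an unlabelled methylene carbon, C8, and back to C2. In both reactions the new bond H9-H8 forms, while H9-C9 breaks and C8-H8 breaks. In the same step C9-C4 rises to a double bond, C2-C8 rises to a double bond, and C4-C2 drops to a single bond. C2 bears no hydrogen. The group stands on this atom, which shares in the changes of bond order; it is next to C8, which gives up H8, and two bonds from C9, which gives up H9. The products are dihydrogen and a cyclopentadiene that carries the group on C2, with the unlabelled methylene between C8 and C9.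

Gaps of 1.0 kcal/mol or less are left uncalled; both members' barriers are counted from the reactant at its lowest located minimum; no structure is optimised anew in the solvent model: the geometries are the gas-phase ones; the numbers compared are electronic energies at B3LYP-D3(BJ)/def2-SVP.

In the gas phase one finds a barrier of 62.2 kcal/mol for the trifluoromethyl member and of 60.9 kcal/mol for the dimethoxymethyl member, a gap of 1.3 kcal/mol with the dimethoxymethyl member as the lower.

The trifluoromethyl member comes to a barrier of 61.8 kcal/mol in a conductor-like polarizable continuum model of toluene, the dimethoxymethyl member to one of 60.8 kcal/mol: the two lie 1.0 kcal/mol apart, too close to call.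

Between the gas phase and the conductor-like model of toluene the two barriers move by -0.4 kcal/mol (the trifluoromethyl member) and -0.1 kcal/mol (the dimethoxymethyl member); taken as the dimethoxymethyl member's barrier less the trifluoromethyl member's, the gap is -1.3 kcal/mol in the gas phase and -1.0 kcal/mol in the conductor-like model of toluene, a move of 0.3 kcal/mol.

Across 213 counted pairs of 178 reactions in this class, by size, the median move is 0.4 kcal/mol for a barrier and 0.1 kcal/mol for a gap, and eight gaps of ten move by 0.1 kcal/mol or less; of the 60 pairs whose gap is called in the gas phase, the order is kept in the conductor-like model of toluene by 53, turned round by none and too close to call for 7; the count holds this pair too.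

Turning to a further pair of the class, the gap in the gas phase stands for the gap in the conductor-like model of toluene, give or take 0.1 kcal/mol in eight cases of ten; a single barrier is another matter: its median move, 0.4 kcal/mol, is at least twice the gap's, 0.1 kcal/mol; what is counted is how the change of medium carries through a pair, not the error of the continuum model.

This pair's gap moves by 0.3 kcal/mol, beyond the 0.1 kcal/mol that eight of ten keep; the order of the two is called in the gas phase and too close to call in the conductor-like model of toluene.

How often such an estimate holds was counted on some computed cases of the class; for further cases it may hold less often.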